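`COC[N:6]=[N+:3]=[N-:5].COC(=O)OC[C:8]#[CH:1]>>COC[n:6]1[n:3][n:5][cH:1][c:8]1COC(=O)OC`

`C=CC[N:6]=[N+:3]=[N-:5].COC(=O)OC[C:8]#[CH:1]>>C=CC[n:6]1[n:3][n:5][cH:1][c:8]1COC(=O)OC`

Read from left to right, both reactions drawn here are of one class: each is a 1,3-dipolar cycloaddition of an azide to an alkyne.

What stays the same in both reactions is the alkyne partner, together with the three-nitrogen chain of the azide. The alkyne is terminal: C1 carries hydrogen, and C8 carries a methylene group bound to the oxygen of a methyl carbonate. In the azide, N3 stands at the centre of the chain with a formal positive charge, N5 is the free end with a formal negative charge, and N6 carries the substituent. In the methoxymethyl member and the allyl member alike, two bonds form: N6-C8 and N5-C1. No bond breaks as drawn, and every atom of both reactants stays in the product. C8-C1, a triple bond in the alkyne, drops to a double bond in the ring as drawn. The one group that is changed sits on N6, an atom that gains a bond. Both groups are attached there through a methylene carbon. In the methoxymethyl member, that carbon bears a methoxy oxygen; in the allyl member, it bears a vinyl unit, whose carbon-carbon double bond is drawn alike in reactant and product. Each product is a triazole, a five-membered ring of N6, N3, N5, C1 and C8, with the changed group on N6, the carbonate side chain on C8 and hydrogen on C1.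

The level and the medium stay the same throughout: B3LYP-D3(BJ)/def2-SVP, in the gas phase; gaps of 1.0 kcal/mol or less are left uncalled; a barrier means, for both members, the height above the separated molecules; both kinds of energy rest on the geometries computed at B3LYP-D3(BJ)/def2-SVP, and the harmonic frequencies are computed there too; a free energy here means 298.15 K and an ideal gas at 1 atm for every molecule; the free energy, unlike the electronic energy, counts that two separate molecules give up free motion to reach one saddle point.

For the methoxymethyl member the barrier in electronic energy is 10.5 kcal/mol, for the allyl member it is 8.3 kcal/mol: the allyl member has the lower barrier, by 2.2 kcal/mol.

In free energy one finds a barrier of 24.4 kcal/mol for the methoxymethyl member and of 23.6 kcal/mol for the allyl member: 0.8 kcal/mol apart, and so too close to call.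

The barriers move by +13.9 kcal/mol for the methoxymethyl member and by +15.3 kcal/mol for the allyl member between electronic energy and free energy; the gap between the two, counted as the allyl member's barrier less the methoxymethyl member's, changes from -2.2 kcal/mol to -0.8 kcal/mol, by 1.4 kcal/mol.

For the 420 pairs counted in this class, which 327 reactions make up, barriers move by 12.5 kcal/mol in the median, gaps by 0.5 kcal/mol, each taken without its sign; in eight of ten pairs the gap moves by 1.0 kcal/mol at most; among the 226 pairs with a called gap in electronic energy the order is the same in free energy for 165, the other way round for 3 and too close to call for 58; the count takes in this pair too.

With a further pair of the class in view, carry the gap over from electronic energy to free energy unchanged and allow 1.0 kcal/mol, which covers eight cases of ten; against a gap's 0.5 kcal/mol, a barrier's own median move is 12.5 kcal/mol: twice as much or more; these numbers leave aside how near the harmonic treatment comes to the truth.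

For this pair the gap's move is 1.4 kcal/mol: beyond the 1.0 kcal/mol that covers eight cases of ten; the allyl member has the lower barrier in electronic energy; in free energy the two are too close to call.

How often such an estimate holds was counted on some computed cases of the class; for further cases it may hold less often.

Outside that comparison, on the same geometries, the more reliable ωB97M-V/def2-TZVP gives electronic barriers of 16.5 kcal/mol for the methoxymethyl member and 16.2 kcal/mol for the allyl member. By those values the two barriers are too close to rank. In free energy, by the same corrections as above, they become 30.4 kcal/mol for the methoxymethyl member and 31.5 kcal/mol for the allyl member, so there the methoxymethyl member has the lower barrier.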